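`CCC[C:9]#[N+:2][S-:5].CNC(=O)[CH:1]=[CH2:3]`

Take C9-C3 and S5-C1, the two bonds that have to be made in this reaction: `CCC[C:9]#[N+:2][S-:5].CNC(=O)[CH:1]=[CH2:3]>>CCC[C:9]1=[N:2][S:5][C@@H:1](C(=O)NC)[CH2:3]1`. As drawn, from left to right, this step is a 1,3-dipolar cycloaddition of a nitrile sulfide to an alkene. What has to be broken? As drawn, no bond breaks outright. C9-N2 drops from a triple to a double bond, and C3-C1 drops from a double to a single bond.

Now look at each partner, starting with the nitrile sulfide, `CCC[C:9]#[N+:2][S-:5]`. You read its reacting atoms along the chain C9, N2, S5. C9 carries a propyl group and is triply bonded to N2. N2 carries a formal positive charge, S5 carries a formal negative charge, and S5 is bonded to N2 alone.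

What about the alkene, `[CH2:3]=[CH:1]C(=O)NC`? Its double bond joins C3, a methylene end with two hydrogens, to C1, which carries one hydrogen and an amide group. The carbonyl carbon of that amide sits directly on C1, and the amide nitrogen bears one hydrogen and one methyl group.

Which end meets which? As drawn, the carbon end of the nitrile sulfide, C9, bonds to the methylene end, C3, and the sulfur end, S5, bonds to C1, the carbon with the amide group.

What is new in the product, `CCC[C:9]1=[N:2][S:5][C@@H:1](C(=O)NC)[CH2:3]1`? You now have a five-membered ring of C9, N2, S5, C1 and C3. C9 bears its propyl group in the ring, and C1 bears S5, C3, its hydrogen and the amide group as a stereocentre. The product is a neutral molecule with formal charges on neither N2 nor S5.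

Gas phase, electronic energies, barriers from the complex of the two partners; the geometries come from B3LYP-D3(BJ)/def2-SVP. The two molecules first bind to a complex that lies 12.9 kcal/mol below them at M06-2X/def2-TZVP; from the separated molecules the saddle point stands at 6.0 kcal/mol: the barriers here count from the complex, where the climb starts. This step's barrier reads 18.9 kcal/mol at M06-2X/def2-TZVP and 17.9 kcal/mol at ωB97M-V/def2-TZVP, a move by -1.0 kcal/mol. The class's own record, 667 steps computed alike: a median move of -0.9 kcal/mol, eight of ten from -1.5 kcal/mol to -0.3 kcal/mol: this step lies inside that span. What to allow for on a next step of this class computed alike: 0.6 kcal/mol around the barrier at M06-2X/def2-TZVP with the class's median added, as in eight of ten or more of these steps. For this step too the sum came within the allowance: 18.0 kcal/mol, 0.1 kcal/mol from its barrier at ωB97M-V/def2-TZVP; without the median added the miss is 1.0 kcal/mol; this step is one of the 667 steps counted.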